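The question: when `[CH2-:1][N+:9]#[C:6]c1ccc([N+](=O)[O-])cc1` meets `[CH:5]#[C:8]CC#N`, which of the two ways of joining them has the lower barrier, and what sets their transition states apart?

Both paths start from these same two molecules and differ in how the atoms pair up. The nitroaryl molecule holds a chain of three atoms: C6 carries the nitroaryl ring, N9 bears a positive formal charge, and C1 is a methylene end with a negative formal charge. In the alkyne, C5 is the terminal carbon with its hydrogen, and C8 carries the cyanomethyl group. Each end of the chain must join one carbon of the alkyne, and there are two ways to pair them. The path names say where C6, the substituted end of the chain, joins the alkyne.

On the substituted carbon at unsubstituted carbon path, `O=[N+]([O-])c1ccc([C:6]#[N+:9][CH2-:1])cc1.N#CC[C:8]#[CH:5]>>N#CC[C:8]1=[CH:5][C:6](c2ccc([N+](=O)[O-])cc2)=[N:9][CH2:1]1`, C6-C5 and C1-C8 form. On the substituted carbon at substituted carbon path, `O=[N+]([O-])c1ccc([C:6]#[N+:9][CH2-:1])cc1.N#CC[C:8]#[CH:5]>>N#CC[C:8]1=[CH:5][CH2:1][N:9]=[C:6]1c1ccc([N+](=O)[O-])cc1`, C6-C8 and C1-C5 form. Each path makes two new carbon-carbon bonds, and each product holds a five-membered ring with one nitrogen in it. C5-C8, triple in the alkyne, is drawn double in both products, and so is C6-N9, triple in the nitroaryl molecule. The products differ in their neighbours: in the one, the carbon with the cyanomethyl group stands next to the methylene carbon; in the other, it stands next to the carbon with the nitroaryl ring.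

Three things are open. How far have the new bonds come at each transition state? What barrier does each path have? And how do the two products compare in energy?

The extent of bond making needs a measure: bond orders are Wiberg bond orders in the IAO basis, at B3LYP-D3(BJ)/def2-SVP. Take the pairing of C6 with C5 and of C1 with C8: C6-C5 has covered 20% of the way to its product bond order at the transition state of the substituted carbon at unsubstituted carbon path, and C1-C8 has covered 18% of the way to its product bond order. Has one of these two bonds got further? At the transition state of the substituted carbon at unsubstituted carbon path, C6-C5 and C1-C8 are about equally far along.

Now the other pairing, C6 with C8 and C1 with C5: C6-C8 has covered 18% of the way to its product bond order at the transition state of the substituted carbon at substituted carbon path, and C1-C5 has covered 21% of the way to its product bond order. The same question arises here. At the transition state of the substituted carbon at substituted carbon path, C1-C5 and C6-C8 are about equally far along.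

Where do these saddle points stand between the starting molecules and the products? The transition state is early in both paths.

Energies come next, and the level is ωB97M-V/def2-TZVP//B3LYP-D3(BJ)/def2-SVP in the gas phase, the energies are given in electronic energy and a barrier is counted from the separated molecules, unless something else is named. For the two barriers, going from the substituted carbon at substituted carbon path to the substituted carbon at unsubstituted carbon path raises the barrier in electronic energy above the separated molecules at ωB97M-V/def2-TZVP//B3LYP-D3(BJ)/def2-SVP in the gas phase by 1.8 kcal/mol, from 4.7 kcal/mol to 6.5 kcal/mol. On this comparison, the substituted carbon at substituted carbon path is favoured over the substituted carbon at unsubstituted carbon path, of the paths computed.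

What separates the two transition states in their bond making? The two paths are about the same in the mean share of their change in bond order that the two forming bonds have made and the synchronicity, all at the transition state.

The two products can be set side by side as well: the reaction energy in electronic energy between the separate, relaxed molecules of the two sides at ωB97M-V/def2-TZVP//B3LYP-D3(BJ)/def2-SVP in the gas phase on the substituted carbon at substituted carbon path, -98.4 kcal/mol, is higher than that on the substituted carbon at unsubstituted carbon path, -99.8 kcal/mol.

The barriers can also be read at the level of the geometries: the barrier in electronic energy above the separated molecules at B3LYP-D3(BJ)/def2-SVP in the gas phase on the substituted carbon at unsubstituted carbon path, 3.6 kcal/mol, is higher than that on the substituted carbon at substituted carbon path, 1.9 kcal/mol.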